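Given the step `Cc1cc(-c2ccccc2)c[c:7]([N:8]=[N+:3]=[N-:9])[n:6]1>>Cc1cc(-c2ccccc2)c[c:7]2[n:8][n:3][n:9][n:6]12`, how high is the barrier and what does its transition state look like? The forecaster could see the two structures, the bonds that change, the level and the medium, and it could see no number from the calculation. As drawn, from left to right, this step is an azide-tetrazole ring closure.

On the left stands a six-membered ring with N6 as its ring nitrogen. C7 beside N6 carries the azide chain of N8, N3 and N9, and the other carbon beside N6 carries the methyl group. The phenyl group stands on the ring carbon opposite N6. The new bond N6-N9 forms between the ring nitrogen and the terminal nitrogen of the azide. On the right a five-membered ring is fused to the six-membered ring.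

The forecaster reasoned that the azide must bend away from its linear arrangement and that the lone pair of N6 must be engaged. It reasoned that these two demands would fix the height of the barrier. The forecaster judged that the phenyl group should be nearly neutral, since it stands remote from the reacting atoms. It expected the methyl group beside N6 to push the barrier somewhat above that of the same azide without a methyl group. The forecaster expected the N6-N9 distance at the transition state to stay long relative to its final value. The forecaster assumed that the reaction would be close to thermoneutral, and it reasoned that the transition state should be central.

The level is ωB97M-V/def2-TZVP//B3LYP-D3(BJ)/def2-SVP in the gas phase, the energies are given in electronic energy with zero-point energy and a barrier is counted from the minimum at the reactant end of the path, unless something else is named. Level after level on the same structures (the saddle point and the minima on both sides, from B3LYP-D3(BJ)/def2-SVP), the barrier in electronic energy with zero-point energy above the minimum at the reactant end of the path in the gas phase reads 19.2 kcal/mol at B3LYP-D3(BJ)/def2-SVP, 21.4 kcal/mol at M06-2X/6-311+G(d,p), 19.8 kcal/mol at ωB97X-D/6-311+G(d,p), 20.7 kcal/mol at ωB97X-D/def2-TZVP and 19.1 kcal/mol at ωB97M-V/def2-TZVP. The blind forecast of 22.0 kcal/mol for the barrier in electronic energy with zero-point energy above the minimum at the reactant end of the path at ωB97M-V/def2-TZVP//B3LYP-D3(BJ)/def2-SVP in the gas phase was 2.9 kcal/mol too high. The step as a whole carries a -4.5 kcal/mol reaction energy in electronic energy with zero-point energy between the minima at the two ends of the path at ωB97M-V/def2-TZVP//B3LYP-D3(BJ)/def2-SVP in the gas phase. At this level, the step runs further downhill than the nearly thermoneutral reaction that the forecaster assumed. As for its course, the path runs in one stage.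

The finished ring gives the yardstick for the new bond: the calculation places an N6-N9 distance of 1.35 Å at the product end of the path. Set against it stands an N6-N9 distance of 2.00 Å at the transition state. The forecast of 1.95 Å for N6-N9 was 0.05 Å too short, which counts as a hit.

For the electronic picture of the saddle point, the bond orders are of Wiberg's kind, in the IAO basis and the charges are IAO charges, at B3LYP-D3(BJ)/def2-SVP. The ring nitrogen is assigned a charge of -0.34 e on N6 at the reactant end of the path and a charge of -0.20 e on N6 at the transition state. The other end of the new bond is assigned a charge of -0.14 e on N9 at the reactant end of the path and a charge of -0.08 e on N9 at the transition state. The optimised structure shows an N6-N9 bond order of 0.43, a C7-N8 bond order of 1.16 and an N3-N9 bond order of 2.10. N6-N9 has made 35% of its change in bond order. The blind forecast that the transition state would be central does not hold: this is an early transition state.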